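`C[C@@H:3](C1OCCO1)[C:6](=O)[CH:1]=[N+:8]=[N-:7]>>C[C@@H:3](C1OCCO1)[CH:1]=[C:6]=O.[N:8]#[N:7]`

`CC(=O)O[C@@H:3](C)[C:6](=O)[CH:1]=[N+:8]=[N-:7]>>CC(=O)O[C@@H:3](C)[CH:1]=[C:6]=O.[N:8]#[N:7]`

One class holds both reactions shown: taken from left to right as drawn, either one is a Wolff rearrangement.

In both the 1,3-dioxolan-2-yl member and the acetoxy member, the left-hand side is a single diazo ketone: C6 carries the carbonyl oxygen and links C3 to C1, and C1 bears one hydrogen and the diazo nitrogens N8 and N7. The right-hand side of each holds two molecules: a ketene, in which C1 is doubly bonded to C6 and C6 doubly bonded to its oxygen, and dinitrogen, made up of N8 and N7. The right-hand side has one bond that is absent on the left-hand side: C3-C1 forms. Two bonds are gone: C3-C6 breaks and C1-N8 breaks. C6-C1 rises to a double bond, and N8-N7 rises to a triple bond. The one group that is changed stands on C3 on both sides, and C3 is itself an atom whose bonds change. That group is two bonds from C6 on the left-hand side and two bonds from C1 on the right-hand side. The 1,3-dioxolan-2-yl group is a five-membered ring of three carbons and two oxygens. In the 1,3-dioxolan-2-yl member, C3 bears the ring carbon between those two oxygens. In the acetoxy member, C3 bears the singly bonded oxygen of an ester group.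

A reaction energy is, for both members, the difference between the separate, relaxed molecules of the two sides, left-hand side subtracted from right-hand side; the reaction energies compared are electronic ones, for the gas phase; the same structures, those optimised at B3LYP-D3(BJ)/def2-SVP, are used at both levels; reaction energies are ranked with their signs, the more negative being the lower, and not ranked at 1.0 kcal/mol or less apart. The reaction energies at B3LYP-D3(BJ)/def2-SVP are -23.1 kcal/mol (the 1,3-dioxolan-2-yl member) and -24.1 kcal/mol (the acetoxy member), 1.0 kcal/mol from each other: no lower member is named. At B3LYP-D3(BJ)/def2-TZVP the reaction energy of the 1,3-dioxolan-2-yl member is -28.8 kcal/mol and that of the acetoxy member -30.2 kcal/mol; the difference comes to 1.4 kcal/mol, and the lower value belongs to the acetoxy member. The difference, the acetoxy member's reaction energy less the 1,3-dioxolan-2-yl member's, is itself a reaction energy: that of a formal exchange, the acetoxy member's reaction run forwards and the 1,3-dioxolan-2-yl member's run backwards. Putting B3LYP-D3(BJ)/def2-TZVP in place of B3LYP-D3(BJ)/def2-SVP shifts the 1,3-dioxolan-2-yl member's reaction energy by -5.7 kcal/mol and the acetoxy member's by -6.1 kcal/mol; that takes the difference from -1.0 kcal/mol to -1.4 kcal/mol: a change of 0.4 kcal/mol. For 135 counted pairs from 108 reactions of the class, a pair's difference changes by a median of 0.4 kcal/mol, against 5.7 kcal/mol for a reaction energy alone, both as sizes; in eight pairs out of ten the change is 0.8 kcal/mol or less; a lower member is named at B3LYP-D3(BJ)/def2-SVP in 63 pairs; at B3LYP-D3(BJ)/def2-TZVP that member stays lower in 53, gives way in none, and the call is too close in 10; the pairs counted for the class include this pair. For a pair of the class that was not counted, carry the difference at B3LYP-D3(BJ)/def2-SVP over unchanged; eight times out of ten the difference at B3LYP-D3(BJ)/def2-TZVP lies within 0.8 kcal/mol of that; the ranking is kept in 53 of 63 ranked pairs; for a single reaction energy the median shift is 5.7 kcal/mol: at least twice a difference's 0.4 kcal/mol; whether either level is right in itself, these counts do not say. This pair's own difference changes by 0.4 kcal/mol between the two settings, within the rule's 0.8 kcal/mol; at B3LYP-D3(BJ)/def2-SVP no lower member can be named, while at B3LYP-D3(BJ)/def2-TZVP the acetoxy member lies lower.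

How often such an estimate holds was counted on some computed cases of the class; for further cases it may hold less often.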